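`[CH2:2]1[N:7](c2c(C#N)cnc3c2cc(cc3)OC)[CH2:1][CH2:6][CH:3]([CH2:5]1)[CH2:4]c1nc(C(C)C)no1`

The groups around the moving part come first. N7 bonds directly to a quinoline carbon that has a nitrile on the neighbouring ring carbon, and a methoxy group sits out on the far benzene ring of that quinoline. Opposite N7, C3 carries C4, a methylene linking the saturated ring to an oxadiazole, and that oxadiazole bears an isopropyl group.

`[CH2:2]1[N:7](c2c(C#N)cnc3c2cc(cc3)OC)[CH2:1][CH2:6][CH:3]([CH2:5]1)[CH2:4]c1nc(C(C)C)no1`

The moving part is the saturated ring itself, read round as C2-C5-C3-C6-C1-N7, with N7 closing back onto C2. The step is a piperidine ring passing out of its chair. The quinoline, the oxadiazole and their substituents ride along as passengers. The neural network potential OrbMol v2 produced both energies and geometries. The chair is the one in which C4 on C3 is equatorial. The ring starts as a chair and finishes as a twist-boat. The step stops short of the opposite chair, which was not calculated.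

The forecaster started from the plain saturated carbocycle, where leaving the chair climbs to a half-chair-like crest and the twist-boat lies partway up, both costs coming mainly from eclipsing torsions. The question was how far this ring departed from that baseline. N7 stood in for a carbon, and the forecaster reasoned that torsions about its bonds to C1 and C2 were softer than carbon-carbon ones, with a hydrogen fewer to eclipse. N7 also seemed partly flattened by sharing electrons with the electron-poor cyano-quinoline, helped by the nitrile though limited by the crowded position twisting the aryl group partly out of plane, and a partly flattened nitrogen already looked like the crest, which argued for trimming the barrier a little. The aryl group pressing on the hydrogens of C1 and C2 in the chair might ease in the twist-boat, which trimmed the end energy slightly. C4 could stay pseudo-equatorial in the twist-boat at little cost, the oxadiazole arm seemed too far off to reach the aryl group, and the methoxy and isopropyl groups looked like spectators. The forecaster therefore settled on a barrier a little under the carbocyclic value and a twist-boat slightly below its carbocyclic counterpart.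

The potential was built to copy ωB97M-V with def2-TZVPD. Geometry first, then energy. The angle sum at N7 is about 360° in the chair, 357° at the saddle point and about 355° in the twist-boat. The total pucker of the ring reads 0.58 Å in the transition state, against 0.55 Å in the chair and 0.79 Å in the twist-boat. Values are gas-phase electronic energy, counted from the first minimum. The computation gives a climb of 10.6 kcal/mol to the saddle point. One initial conformer underlies the barrier. The end lies 3.4 kcal/mol above the start. The same profile gives 7.2 kcal/mol for the reverse step. Now the forecast gets its check. On the barrier the forecaster named 9.7 kcal/mol, which is 0.9 kcal/mol too low. The guess for end minus start, 4.9 kcal/mol, ended up 1.5 kcal/mol too high.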